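`COc1ccccc1[C@H:1](C)[c:6]1[n:4][o:3][c:9](=O)[o:2]1>>COc1ccccc1[C@H:1](C)[N:4]=[C:6]=[O:2].O=[C:9]=[O:3]`

`C[C@H:1](c1ccc([N+](=O)[O-])cc1)[c:6]1[n:4][o:3][c:9](=O)[o:2]1>>C[C@H:1](c1ccc([N+](=O)[O-])cc1)[N:4]=[C:6]=[O:2].O=[C:9]=[O:3]`

The pair shown is made of two reactions of a single class: each time, from left to right as drawn, a loss of carbon dioxide from a dioxazolone to an isocyanate (the Lossen type).

Same in both: a five-membered ring of C6, N4, O3, C9 and O2, with a carbonyl oxygen outside the ring on C9, is attached through C6 to C1, and C1 also carries a hydrogen and a methyl group. Each left-hand side is that one molecule. Each right-hand side is two molecules: an isocyanate, where C1 is bonded to N4 and the chain N4, C6, O2 ends the molecule, and carbon dioxide, made of C9, its carbonyl oxygen and O3.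

Bonds, for both members at once. New on the right: C1-N4. Gone from the left: C1-C6, N4-O3 and C9-O2, which leaves no ring of the five atoms. C6-O2 rises to a double bond, and O3-C9 rises to a double bond.

The one thing changed between the members is the group on C1: 2-methoxyphenyl in the 2-methoxyphenyl member, 4-nitrophenyl in the 4-nitrophenyl member. That group sits directly on an atom whose bonds change, on both sides: C1 links it to C6 on the left and to N4 on the right. The methoxy and nitro groups themselves are further off. The methoxy group stands on the benzene ring carbon next to the one bonded to C1, the nitro group on the ring carbon opposite that one.

Reactants and products keep the structures optimised at B3LYP-D3(BJ)/def2-SVP, where their harmonic frequencies are computed as well; which member has the lower, that is the more negative, reaction energy is said only for differences above 1.0 kcal/mol; only the kind of energy changes; level and medium stay B3LYP-D3(BJ)/def2-SVP and the gas phase; either member's reaction energy is a difference between the separate, relaxed molecules of the two sides: right-hand side less left-hand side; the conditions behind a free energy are an ideal gas at 1 atm for each molecule, and 298.15 K; where one molecule becomes two, vibration is traded for the free motion of a further molecule, and the entropy so gained puts the reaction energy in free energy below the electronic one.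

The reaction energies in electronic energy are -40.1 kcal/mol (the 2-methoxyphenyl member) and -40.9 kcal/mol (the 4-nitrophenyl member); the two differ by 0.8 kcal/mol: too close to call.

In free energy, -53.7 kcal/mol is computed as the reaction energy of the 2-methoxyphenyl member, -55.1 kcal/mol as that of the 4-nitrophenyl member, so that the 4-nitrophenyl member lies 1.4 kcal/mol lower.

On paper, the 4-nitrophenyl member's reaction forwards and the 2-methoxyphenyl member's backwards add up to an exchange, whose energy is the 4-nitrophenyl member's reaction energy less the 2-methoxyphenyl member's.

As the kind of energy changes, the 2-methoxyphenyl member's reaction energy shifts by -13.6 kcal/mol, the 4-nitrophenyl member's by -14.2 kcal/mol: the difference goes from -0.8 kcal/mol to -1.4 kcal/mol, a change of 0.6 kcal/mol.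

From 190 reactions of this class 269 pairs were formed and counted: by size, reaction energies shift by 14.1 kcal/mol in the median and differences change by 0.3 kcal/mol; eight in ten differences change by no more than 0.6 kcal/mol; a lower member is named in electronic energy in 104 pairs; in free energy that member stays lower in 93, gives way in none, and the call is too close in 11; the pairs counted for the class include this pair.

In the case of one more pair from this class, the difference in electronic energy serves as the estimate in free energy, to within 0.6 kcal/mol eight times out of ten; in 93 of the 104 ranked pairs the lower member stays the same; one reaction energy alone shifts by 14.1 kcal/mol in the median, at least double the 0.3 kcal/mol of a difference; the accuracy of the harmonic treatment is not what these counts test.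

For this pair the rule is off by 0.6 kcal/mol, a miss within the 0.6 kcal/mol that covers eight pairs in ten; in electronic energy no lower member can be named, while in free energy the 4-nitrophenyl member lies lower.

How often such an estimate holds was counted on some computed cases of the class; for further cases it may hold less often.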